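One step lies in front of me: `N[C:4](N)=[NH:7].C[C:5](C)=[CH2:9]>>C[C:5]1(C)[NH:7][C:4](N)(N)[CH2:9]1`. The forecaster's first thought on seeing these structures was that two double bonds would close to a four-membered ring in one concerted move. It reasoned that a four-center closure of this kind has no favorable orbital pathway. It expected the transition state to avoid a symmetric geometry by forming one bond well ahead of the other.

I fix the atoms before I go on. Partner A is `[CH2:9]=[C:5](C)C`, which bears C5 and C9, and partner B is `[NH:7]=[C:4](N)N`, which bears C4 and N7. In partner A, C5 carries two methyl groups and a double bond to C9. C9 is the methylene end. In partner B, C4 carries two amino groups and a double bond to N7. Two bonds form: C9-C4 and C5-N7. C5-C9 drops to a single bond. C4-N7 drops to a single bond too. The ring of the product holds four atoms: C5, N7, C4 and C9. That is the frame, and I commit to it.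

Which of the two new bonds should lead? The forecaster reasoned that C9 was the nucleophilic end of partner A. It argued that attack from C9 would leave the positive charge on the tertiary carbon C5. C4 should be the electrophilic end of partner B, and its two amino groups should blunt that electrophilicity. C9-C4 should then form first and be the shorter of the two bonds at the transition state. The forecaster thought that N7 would turn negative as C4 came under attack. N7 should close onto the cationic C5 only later, and the C5-N7 distance should stay long. The forecaster judged that the transition state would be central. Three things should add to the barrier: the missing orbital pathway, the donating amino groups and the charge separation needed to close the ring.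

Now I go to the calculation and take one question at a time. What kind of path is it? The path runs in one stage. The transition state carries a single imaginary frequency of 951i cm-1. I look at that motion next. Of the stretching of the two forming bonds in the imaginary mode, C9-C4 makes up 56%.

Then the distances. I start with the carbon-carbon bond between C9 and C4. The path ends with C9-C4 measuring 1.56 Å at the product end of the path. The optimised transition state has C9-C4 measuring 2.53 Å at the transition state. The forecast of 2.10 Å for C9-C4 was 0.43 Å too short.

I move to the carbon-nitrogen bond between C5 and N7. Here the path closes with C5-N7 measuring 1.49 Å at the product end of the path. The calculation places the same pair of atoms at the transition state with C5-N7 measuring 1.67 Å at the transition state. The forecast of 2.45 Å for C5-N7 was 0.78 Å too long.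

Distances done, I want bond orders. By bond order is meant the Wiberg bond order in the IAO basis, by charge the IAO charge, at B3LYP-D3(BJ)/def2-SVP. For the two new bonds, the bond order of C5-N7 at the transition state, 0.69, is larger than that of C9-C4, 0.09. The two drawn double bonds stand at a bond order of 1.15 for C5-C9 at the transition state and a bond order of 1.27 for C4-N7. Now I count progress. C9-C4 has covered 10% of the way to its product bond order. C5-N7 has covered 72% of the way to its product bond order. On average the two forming bonds stand at 41% of their change in bond order. The evenness of the closure gets one number of its own, a synchronicity of 0.24 at the transition state. Along the path C5-N7 changes before C9-C4. The forecast that C9-C4 would form first and be the shorter of the two bonds does not hold. Then the look of the transition state: the blind forecast that the transition state would be central holds: the transition state is central.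

Next, the electrons between the two molecules. Partner B has given up 0.48 e of charge at the transition state. The forecaster's picture of partner A as the nucleophile, giving charge to partner B, does not hold. I compare the frontier orbitals of the separate partners. The gap from the HOMO of partner A to the LUMO of partner B at B3LYP-D3(BJ)/def2-SVP, 7.8 eV, is larger than the gap from the HOMO of partner B to the LUMO of partner A at B3LYP-D3(BJ)/def2-SVP, 6.7 eV.

One number remains, the height of the climb. Unless something else is named, an energy here is an electronic energy at ωB97M-V/def2-TZVP on geometries from B3LYP-D3(BJ)/def2-SVP in the gas phase, and a barrier is counted from the separated molecules. On the geometries optimised at B3LYP-D3(BJ)/def2-SVP, the saddle point's and those of the minima on both sides, the barrier in electronic energy above the separated molecules in the gas phase comes to 52.1 kcal/mol at B3LYP-D3(BJ)/def2-SVP, 55.8 kcal/mol at M06-2X/def2-TZVP and 53.5 kcal/mol at ωB97M-V/def2-TZVP. The blind forecast of 48.0 kcal/mol for the barrier in electronic energy above the separated molecules at ωB97M-V/def2-TZVP//B3LYP-D3(BJ)/def2-SVP in the gas phase was 5.5 kcal/mol too low.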